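`O=[C:4]=[C:6](F)F.CC[C:8]#[C:9]C1CCC1`

We have two bonds to make on this board, C6-C9 and C4-C8, and the whole step stands here as `O=[C:4]=[C:6](F)F.CC[C:8]#[C:9]C1CCC1>>CC[C:8]1=[C:9](C2CCC2)[C:6](F)(F)[C:4]1=O`. As drawn, from left to right, this step is a [2+2] cycloaddition of a ketene with an alkyne to a cyclobutenone. To keep the ends of the molecules straight, partner A is `O=[C:4]=[C:6](F)F`, which bears C4 and C6, and partner B is `CC[C:8]#[C:9]C1CCC1`, which bears C8 and C9. Nothing in the drawing has to break outright: C6-C4 drops to a single bond, and C8-C9 goes from the triple bond of the alkyne to the double bond of the new ring. Now let us look at what sits on each reacting atom. C4 carries the carbonyl oxygen and C6 carries two fluorine atoms, while C8 bears the ethyl group and C9 bears the cyclobutyl ring.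

That leaves us with several open questions. Which way do electrons go between the partners? Do the two new bonds grow at one pace? Where on the path does the saddle point lie, and how high is it?

We can take the orbitals to begin with: the gap from the HOMO of partner A to the LUMO of partner B at B3LYP-D3(BJ)/def2-SVP, 7.7 eV, is larger than the gap from the HOMO of partner B to the LUMO of partner A at B3LYP-D3(BJ)/def2-SVP, 3.9 eV. Next we go to the saddle point itself, which has a single imaginary frequency of 263i cm-1. Its geometry has 2.76 Å for C6-C9 and 1.96 Å for C4-C8 at the transition state.

How far has each bond come? We need one convention for that question: by bond order is meant the Wiberg bond order in the IAO basis, by charge the IAO charge, at B3LYP-D3(BJ)/def2-SVP. In the calculation, C4-C8 has covered 32% of the way to its product bond order at the transition state, and C6-C9 has covered 7% of the way to its product bond order. The motion across the saddle point tells us something as well: of the stretching of the two forming bonds in the imaginary mode, C4-C8 makes up 95%. And what of the two multiple bonds we started with? At this point they stand at a C6-C4 bond order of 1.50 at the transition state and a C8-C9 bond order of 2.38.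

Let us now trace the sequence along the whole path. Along the path C4-C8 changes before C6-C9. The path runs in two stages through a single transition state, with no minimum between them. As for its position on that path, the transition state is early.

Now for the energies, where we fix our convention: here the level is PBE0-D3(BJ)/def2-SVP//B3LYP-D3(BJ)/def2-SVP in the gas phase, energies are told in electronic energy and a barrier is measured from the complex of the two partners, save where something else is named. The climb comes out as a 1.6 kcal/mol barrier above the complex of the two partners, in electronic energy at PBE0-D3(BJ)/def2-SVP//B3LYP-D3(BJ)/def2-SVP in the gas phase. And where does the step end? The path closes with a -78.5 kcal/mol reaction energy between the minima at the two ends of the path, in electronic energy at PBE0-D3(BJ)/def2-SVP//B3LYP-D3(BJ)/def2-SVP in the gas phase. With the geometries unchanged, a better level, ωB97M-V/def2-TZVP, gives this step a reaction energy of -70.8 kcal/mol. ωB97M-V/def2-TZVP also gives this step a barrier of 5.9 kcal/mol, though it may overshoot there.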